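`C[BH-:4](C)[N+:3](c1ccccc1)=[CH2:9]`

Bonds to sort out in this one: H4-C9 to make, B4-H4 to break, in `C[BH-:4](C)[N+:3](c1ccccc1)=[CH2:9]>>C[B:4](C)[N:3](c1ccccc1)[CH3:9]`.

As drawn, from left to right, this step is a hydride shift from boron to carbon in the Lewis adduct of a borane and an imine. The step starts from the Lewis adduct of the borane and the imine, and the B-N bond stays; the saddle point and the path are computed here for that adduct alone, in the gas phase.

The reactant is one molecule carrying two formal charges: minus on B4, plus on N3. B4 bears two methyl groups, H4 and N3, four bonds in all. N3 bears B4, a phenyl ring and C9, with a double bond to C9. C9 is a methylene end: two hydrogens of its own and N3 as its one heavy neighbour. Worth writing down for later: H4, B4, N3 and C9 make up a chain of four atoms, with H4 at one end and C9 at the other, and the new bond joins those two ends.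

Now the changes as drawn: the B4-H4 bond breaks, H4-C9 forms, and C9-N3 drops to a single bond. What is new in the product: C9 is a methyl carbon on N3, holding the former H4 as its third hydrogen, B4 has three bonds, and neither B4 nor N3 carries a formal charge.

In the steps of this class one molecule passes through the saddle point; either barrier is a height above the reactant at its lowest located minimum; energies, harmonic frequencies and geometries are from B3LYP-D3(BJ)/def2-SVP, gas phase. No vibration is ever at rest; what all of them keep at absolute zero is the zero-point energy, and its change enters the barrier. This step shows 25.3 kcal/mol as electronic barrier and 23.7 kcal/mol with zero-point energy, hence a correction of -1.6 kcal/mol. 108 steps counted for the class: a median correction of -1.4 kcal/mol, four in five between -1.7 kcal/mol and -0.9 kcal/mol; this step's correction lies inside that range. Taking 1.4 kcal/mol off the electronic barrier of each of these steps gave the one with zero-point energy to within 0.5 kcal/mol in at least four cases in five: the margin to keep. What the median correction gives here, 23.9 kcal/mol, misses the computed 23.7 kcal/mol by 0.2 kcal/mol: inside the margin.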